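The reaction as drawn is `O=[c:9]1[o:3][n:6][c:1](-[c:5]2ccc(C3OCCO3)nc2)[o:2]1>>O=[C:9]=[O:3].c1c[c:5]([N:6]=[C:1]=[O:2])cnc1C1OCCO1`. As drawn, from left to right, this step is a loss of carbon dioxide from a dioxazolone to an isocyanate (the Lossen type). The reactant is a five-membered heterocycle joined through a single bond to a pyridine ring. The heterocycle runs C9, O3, N6, C1, O2 and back to C9. C9 is a carbonyl carbon: it carries an exocyclic oxygen and sits between the ring oxygens O3 and O2. O3 is bonded to the ring nitrogen N6, and N6 is joined by a double bond to C1. C1 bears O2 and, as its substituent, C5, a carbon of the pyridine ring. One unsubstituted ring carbon stands between C5 and the pyridine nitrogen. The ring carbon para to C5, next to the pyridine nitrogen, carries a dioxolane ring, a five-membered cyclic acetal attached through the carbon between its two oxygens. The pyridine nitrogen and the acetal carry no labels, and none of their bonds is among those that change. Three bonds break in this step: C5-C1, N6-O3 and C9-O2. One bond forms: C5-N6. The five-membered heterocycle is gone on the right of the arrow, and two molecules stand in its place. C9, O3 and the exocyclic oxygen make up carbon dioxide, in which O3-C9 rises to a double bond. In the isocyanate, C1-O2 rises to a double bond, C1 is bonded to just N6 and O2, and the pyridine carbon C5 now bears N6. On geometries from B3LYP-D3(BJ)/def2-SVP throughout: electronic energies in the gas phase, with barriers from the reactant at its lowest located minimum. +2.6 kcal/mol: by so much this step's barrier moves from B3LYP-D3(BJ)/def2-SVP, 42.1 kcal/mol, to ωB97M-V/def2-TZVP, 44.7 kcal/mol. In its class, 132 steps computed alike, the same change comes to +3.4 kcal/mol in the median and to between +2.7 kcal/mol and +4.7 kcal/mol in eight of ten: this step lies under the lower end of that span. For a next step of this class computed alike: add the class's median to the barrier at B3LYP-D3(BJ)/def2-SVP and allow for 1.3 kcal/mol: so near the sum came to the barrier at ωB97M-V/def2-TZVP in eight of ten or more of these steps. Tried on this step: 45.5 kcal/mol expected, 44.7 kcal/mol found at ωB97M-V/def2-TZVP: off by 0.8 kcal/mol, inside the allowance.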